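What do the drawings show before any energy is named? The chloro member runs as `C[C:4](=[CH2:6])[C:8](Cl)=[CH2:5].c1coc([CH:9]=[O:3])n1>>C[C:4]1=[C:8](Cl)[CH2:5][O:3][C@@H:9](c2ncco2)[CH2:6]1`. In the other member the methoxycarbonyl group stands where the chlorine stands, in `[CH2:6]=[C:4](C)[C:8](=[CH2:5])C(=O)OC`, with the same aldehyde, `[O:3]=[CH:9]c1ncco1`. Which atoms does that touch? C6-C9 and C5-O3 are the two bonds that form, and C8 is an end of neither. C8 is bonded to C5: the group stands next to a reacting atom. C4 carries the methyl group and C6, and C9 carries the five-membered ring of the aldehyde. The product holds a ring of six atoms.

What could be said of the barrier from this alone? The forecaster reasoned that the aldehyde would draw electrons from the diene, so that whatever fed the diene should lower the barrier. The forecaster judged that the chlorine would give back through its lone pairs what its inductive pull took away. The forecaster expected the ester group to drain C8 by conjugation and to leave C5 less nucleophilic toward O3. The forecaster concluded that the chloro member would have the lower barrier, and it guessed a size for the gap.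

Unless something else is named, barriers are counted from the separated molecules and given in electronic energy, in the gas phase, at ωB97M-V/def2-TZVP//B3LYP-D3(BJ)/def2-SVP. The blind forecast that the chloro member would have the lower barrier does not hold: the barrier in electronic energy above the separated molecules at ωB97M-V/def2-TZVP//B3LYP-D3(BJ)/def2-SVP in the gas phase for the chloro member, 21.3 kcal/mol, is higher than that for the methoxycarbonyl member, 16.4 kcal/mol. In the calculation, the barrier in electronic energy above the separated molecules at ωB97M-V/def2-TZVP//B3LYP-D3(BJ)/def2-SVP in the gas phase of the methoxycarbonyl member lies 4.9 kcal/mol below that of the chloro member. On its size, the blind forecast of 2.5 kcal/mol for the gap by which the chloro member would lie below the other, both barriers taken in electronic energy above the separated molecules at ωB97M-V/def2-TZVP//B3LYP-D3(BJ)/def2-SVP in the gas phase, came out 7.4 kcal/mol too large. A sceptic also asks how far all this hangs on the method. The calculation also shows that the barrier in electronic energy above the separated molecules at B3LYP-D3(BJ)/def2-SVP in the gas phase for the methoxycarbonyl member, 10.9 kcal/mol, is lower than that for the chloro member, 16.2 kcal/mol.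

Two barriers say nothing yet about the structures at the top. Numbers on bonds and atoms need a definition: the bond orders are of Wiberg's kind, in the IAO basis and the charges are IAO charges, at B3LYP-D3(BJ)/def2-SVP. Where does each saddle point stand on the path? The transition state is central in both members.

The group stands on C8, next to C5. What has C5-O3 come to at the saddle point? The optimised structures have it that C5-O3 at the transition state of the methoxycarbonyl member, 1.95 Å, is shorter than that bond at the transition state of the chloro member, 1.99 Å. And C6-C9, at the other methylene end? C6-C9 at the transition state of the chloro member, 2.07 Å, is shorter than that bond at the transition state of the methoxycarbonyl member, 2.13 Å. In the methoxycarbonyl member, how do the two new bonds stand against each other? C5-O3 and C6-C9 are about equally far along at the transition state of the methoxycarbonyl member.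

What charge sits on C5, the neighbour of the group? In the computed structures, the charge on C5 at the transition state of the methoxycarbonyl member, -0.10 e, is more positive than that at the transition state of the chloro member, -0.14 e. At the remaining reacting atoms, the two members are about the same in the charge on C6, the charge on C9 and the charge on O3, all at the transition state.

Where does the step end? For the end of the step, the computed result is that the reaction energy in electronic energy between the separate, relaxed molecules of the two sides at ωB97M-V/def2-TZVP//B3LYP-D3(BJ)/def2-SVP in the gas phase for the methoxycarbonyl member, -33.2 kcal/mol, is lower than that for the chloro member, -30.8 kcal/mol.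

Does the C6-C9 distance go along with the barrier in this pair?

In this pair the lower barrier in electronic energy above the separated molecules at ωB97M-V/def2-TZVP//B3LYP-D3(BJ)/def2-SVP in the gas phase goes with the longer C6-C9 distance at the transition state.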